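`C[C:8](=O)[C:5](=O)[C:1](N)=[O:9]`

Four reacting atoms, C1, C5, C8 and O9, make up the ring in which the bonds change at the saddle point of `C[C:8](=O)[C:5](=O)[C:1](N)=[O:9]>>C[C:8](=O)[O:9][C:1](N)=[C:5]=O`. The steps of one class all share one pattern of changing bonds between the same elements; in this step a carbon-oxygen bond forms, a carbon-carbon bond breaks, a carbon-carbon single bond becomes a double bond and a carbon-oxygen double bond becomes a single bond; the members are steps that start from one molecule, taken from two public data sets and computed anew. In the steps of one class the same bonds change and the same ones share an atom; the members have at most 10 non-hydrogen atoms. The reactant is an open, uncharged chain of four carbons, with a methyl group at one end, a primary amide at the other, and three carbonyl groups in a row, counting the amide's own. C1 is the amide carbon: it bears the amino group, a double bond to O9 and a single bond to C5. C5 is the central ketone carbon, with its own carbonyl oxygen, and it is bonded to C1 on one side and to C8 on the other. C8 is the carbonyl carbon of the acetyl group and bears the methyl group and a carbonyl oxygen. O9 is bonded to C1 alone. The reacting atoms thus run as an open sequence, C8 bonded to C5, C5 to C1 and C1 to O9, and none of them bears a hydrogen. In this step C8-O9 forms and C5-C8 breaks, while C5-C1 rises to a double bond and C1-O9 drops to a single bond. The product is a ketene: C5 now has double bonds to C1 and to its oxygen, C1 bears the amino group and O9, and O9 is the ester oxygen that links C1 to the acetyl group. One level throughout, B3LYP-D3(BJ)/def2-SVP, geometries and harmonic frequencies included; 298.15 K, an ideal gas at 1 atm; in this class one molecule passes through the saddle point; each barrier is taken from the minimum at the reactant end of the path. To the electronic barrier are added the changes in zero-point energy and thermal enthalpy and the entropy term, which is minus the temperature times the change in entropy. For this step the calculation gives 60.9 kcal/mol in electronic energy and 59.3 kcal/mol in free energy: its correction is -1.6 kcal/mol. The class is counted over 244 steps: their median correction is -1.8 kcal/mol, and four in five of them fall between -3.2 kcal/mol and -0.4 kcal/mol; the step told here lies inside that range. On a further step of the class take 1.8 kcal/mol off the electronic barrier and keep a margin of 1.4 kcal/mol: that held in at least four of five counted steps. Applied here the rule yields 59.1 kcal/mol, the calculation 59.3 kcal/mol; that leaves 0.2 kcal/mol, which is inside the margin.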